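`CC[C:2]#[N+:9][N-:6]c1ccccc1.CS[C:4]#[CH:3]`

An ethyl group sits on C2 of `CC[C:2]#[N+:9][N-:6]c1ccccc1`, its methylene carbon bonded straight to that atom, and a phenyl ring sits on N6 at the other end of the same three-atom chain. N9, between them, bears no group. This molecule is a nitrile imine: C2 is triple-bonded to N9, N9 carries a formal positive charge, and N6 beside it carries a formal negative charge. Its partner, `CS[C:4]#[CH:3]`, is a small terminal alkyne. A methylthio group sits on C4, bonded through its sulfur, and C3 at the other end of the triple bond carries a hydrogen. The reacting atoms are the two ends of the chain and the two alkyne carbons. The carbon end of the chain meets the sulfur-bearing alkyne carbon as C2-C4 forms, and the nitrogen end with the phenyl ring meets the hydrogen-bearing alkyne carbon as N6-C3 forms. No bond breaks; C2-N9 and C4-C3, triple bonds as drawn, each drop to a ring bond. The product, `CC[c:2]1[n:9][n:6](-c2ccccc2)[cH:3][c:4]1SC`, holds a new five-membered ring, a pyrazole, and its formal charges are gone.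

We have computed 33 reactions of this reaction's class ourselves and counted them into a card (a summary in numbers, counted over reactions of one class); as drawn, each of them is a 1,3-dipolar cycloaddition of a nitrile imine to an alkyne; all of them pair a nitrile imine with a terminal alkyne; of each the card counts the path that bonds the substituted carbon of the alkyne to the carbon end of the dipole; their size: 10 to 15 non-hydrogen atoms in all. At ωB97M-V/def2-TZVP//B3LYP-D3(BJ)/def2-SVP in the gas phase, all energies are electronic; a barrier counts from the separated molecules. The barriers on the card centre on a median of 5.5 kcal/mol and, for eight of ten, stay between 1.5 kcal/mol and 9.4 kcal/mol. Estimating each member by the median of all the others gives a mean absolute error of 2.3 kcal/mol, and 52% of the members come out within two kcal/mol. Estimated from the other members alone, this reaction's barrier is 5.7 kcal/mol. 4.9 kcal/mol is the barrier from this reaction's own calculation. The range of eight in ten of the card's barriers has this one inside it. The estimate stands 0.8 kcal/mol too high, which is smaller than the 2.3 kcal/mol that the card errs by on the mean. At the saddle point, C2-C4 spans 2.32 Å to 2.47 Å over the card's middle eight tenths, is estimated at 2.36 Å and calculated at 2.38 Å; N6-C3 spans 2.28 Å to 2.45 Å over the card's middle eight tenths, is estimated at 2.37 Å and calculated at 2.38 Å.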